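Let us begin with what the forecaster had in front of it: the structures, the bonds that change, the level and the medium, and not one number from the calculation. You get the same view now, so take the step as drawn: `CCC1(CC)C[C:10]([C:3](=[O:5])[O-:7])([N+:8](=[O:4])[O-:2])C1>>CCC1(CC)C[C:10](=[N+:8]([O-:4])[O-:2])C1.[C:3](=[O:5])=[O:7]`.

Read the left side with me. C10 belongs to a four-membered ring, and it carries two groups, a carboxylate through C3 and a nitro group through N8. The ring carbon across from C10 carries two ethyl groups. What about the right side? C3 has gone off with O5 and O7 as carbon dioxide, and the ring is still closed. C10 now has a double bond to N8, and N8 carries O2 and O4, each drawn with a negative charge. So C3-C10 breaks. C10-N8 rises to a double bond, C3-O7 rises to a double bond, and N8-O4 drops to a single bond.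

The step drawn here, read from left to right, is a loss of carbon dioxide from a nitroacetate anion.

How high should the climb be? The forecaster reasoned that the electron pair of C3-C10 would stay on C10 and pass on into the nitro group. The forecaster argued that this group would take the negative charge into its oxygens, and that the cleavage would be easier than for a simple alkyl carboxylate. The forecaster expected the ring to push the barrier up, because C10 could not flatten as freely as an open-chain centre. The forecaster thought the surrounding medium would favour the localized charge of the reactant over the spread-out charge of the transition state, and that this would add to the barrier. The forecaster weighed these effects against each other and arrived at one figure for the barrier.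

And the geometry? C3-C10 should be stretched beyond a normal single bond at the transition state, yet it should still be short of broken. The forecaster concluded that the saddle point would be central, midway between reactant and product.

Now you can turn to the calculation, and you need its terms. Throughout what comes next, energies are given in free energy (low modes after Grimme, 1 M) at ωB97M-V/def2-TZVP//B3LYP-D3(BJ)/ma-def2-SVP (with p functions on hydrogen) in a conductor-like polarizable continuum model of water and a barrier is counted from the reactant at its lowest located minimum, unless something else is named; the geometries were optimised in that medium too.

So how high is the climb? The calculation gives a barrier of 17.5 kcal/mol above the reactant at its lowest located minimum, in free energy (low modes after Grimme, 1 M) at ωB97M-V/def2-TZVP//B3LYP-D3(BJ)/ma-def2-SVP (with p functions on hydrogen) in a conductor-like polarizable continuum model of water. The blind forecast of 23.0 kcal/mol for the barrier in free energy (low modes after Grimme, 1 M) above the reactant at its lowest located minimum at ωB97M-V/def2-TZVP//B3LYP-D3(BJ)/ma-def2-SVP (with p functions on hydrogen) in a conductor-like polarizable continuum model of water was 5.5 kcal/mol too high.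

And the two ends of the path? The step as a whole carries a reaction energy that comes to 6.3 kcal/mol between the separate, relaxed molecules of the two sides, in free energy (low modes after Grimme, 1 M) at ωB97M-V/def2-TZVP//B3LYP-D3(BJ)/ma-def2-SVP (with p functions on hydrogen) in a conductor-like polarizable continuum model of water.

What sort of saddle point do you have? The optimised structure has a single imaginary frequency of 352i cm-1. The path runs in one stage.

Next, the bond that breaks. The stretch starts from a C3-C10 distance of 1.57 Å at the reactant end of the path and runs to a C3-C10 distance of 2.33 Å at the transition state. The forecast of 2.10 Å for C3-C10 was 0.23 Å too short.

For the electrons you need one more convention: the bond orders are of Wiberg's kind, in the IAO basis and the charges are IAO charges, at B3LYP-D3(BJ)/ma-def2-SVP (with p functions on hydrogen). Where do the two central carbons stand? C3 has 0.52 e on C3 at the reactant end of the path and 0.63 e on C3 at the transition state. C10 has 0.01 e on C10 at the reactant end of the path and -0.05 e on C10 at the transition state.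

What do the bonds themselves show? The breaking bond has a bond order of 0.19 for C3-C10, and C3-C10 stands at 78% of its change in bond order. At the carbon dioxide end you find a bond order of 1.81 for O7-C3 and a bond order of 1.81 for C3-O5. Around the nitrogen stand a bond order of 1.29 for C10-N8, a bond order of 1.24 for N8-O4 and a bond order of 1.24 for N8-O2.

That leaves the look of the transition state as a whole. The blind forecast that the transition state would be central does not hold: the saddle point is late.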